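Start with what the drawings themselves show. In the nitrone `[CH2:5]=[N+:9]([O-:4])CC`, N9 carries an ethyl group and the formal positive charge, and it is flanked by the two atoms that must react: C5, an unsubstituted methylene end, and O4, which holds the formal negative charge. In the alkyne `C[C:8]#[C:3]Br`, the triple bond joins C3, which bears the bromine, to C8, which bears the methyl group. C5 and O4 must each find a partner among C3 and C8, and two pairings exist.

What does each pairing make? On the bromo-bearing carbon at carbon path, C5-C3 and O4-C8 form, as in `CC[N+:9](=[CH2:5])[O-:4].C[C:8]#[C:3]Br>>CC[N:9]1[CH2:5][C:3](Br)=[C:8](C)[O:4]1`. On the bromo-bearing carbon at oxygen path, C5-C8 and O4-C3 form, as in `CC[N+:9](=[CH2:5])[O-:4].C[C:8]#[C:3]Br>>CC[N:9]1[CH2:5][C:8](C)=[C:3](Br)[O:4]1`. Either way a five-membered ring results, running through N9, C5, the two former alkyne carbons and O4, with C3 and C8 joined by a double bond and C5-N9 dropping from a double to a single bond. The bromine stands beside the methylene in `CCN1CC(Br)=C(C)O1` and on the carbon bonded to oxygen in `CCN1CC(C)=C(Br)O1`.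

Can the drawings alone choose between the two? The forecaster reasoned that the methylene end would bond ahead of the oxygen. It thought that the alkyne carbon still unbonded to carbon would carry the developing negative and radical character. The forecaster argued that bromine would stabilize that character on its own carbon, and that a methyl group would destabilize it. The forecaster expected that the negatively charged oxygen would approach the bromine-bearing end. It expected that oxygen and bromine on one carbon would gain some stabilization from the oxygen lone pairs. The forecaster expected that the bromo-bearing carbon at oxygen path would have the lower barrier, and that a definite gap would separate the two.

Energies are given in electronic energy at ωB97M-V/def2-TZVP//B3LYP-D3(BJ)/def2-SVP in the gas phase, unless something else is named, and a barrier is counted from the separated molecules. On the order of the two barriers, the blind forecast that the bromo-bearing carbon at oxygen path would have the lower barrier does not hold: the barrier in electronic energy above the separated molecules at ωB97M-V/def2-TZVP//B3LYP-D3(BJ)/def2-SVP in the gas phase on the bromo-bearing carbon at oxygen path, 14.9 kcal/mol, is higher than that on the bromo-bearing carbon at carbon path, 12.3 kcal/mol. The blind forecast of 2.0 kcal/mol for the gap by which the bromo-bearing carbon at oxygen path would lie below the other, both barriers taken in electronic energy above the separated molecules at ωB97M-V/def2-TZVP//B3LYP-D3(BJ)/def2-SVP in the gas phase, came out 4.6 kcal/mol too large.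

A sceptic next asks what structures these barriers belong to. In both transition states the reacting atoms form a ring of five atoms. How far apart are the partners at each? One saddle point shows 2.18 Å for C5-C3 and 2.22 Å for O4-C8 at the transition state of the bromo-bearing carbon at carbon path. Its rival has 2.23 Å for C5-C8 and 2.14 Å for O4-C3 at the transition state of the bromo-bearing carbon at oxygen path.

Distance is one measure of a bond in the making, and bond order is another: by bond order is meant the Wiberg bond order in the IAO basis, at B3LYP-D3(BJ)/def2-SVP. How much of each change has happened at these points? C5-C3 stands at 33% of its change in bond order at the transition state of the bromo-bearing carbon at carbon path, and O4-C8 stands at 25% of its change in bond order. On the other path, C5-C8 stands at 31% of its change in bond order at the transition state of the bromo-bearing carbon at oxygen path, and O4-C3 stands at 27% of its change in bond order. At the transition state of the bromo-bearing carbon at oxygen path, C5-C8 and O4-C3 are about equally far along. Do these structures stand nearer the start or the end of the reaction? The transition state is early in both paths.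

The gap between the two saddle points deserves a plain statement of its own: the barrier in electronic energy above the separated molecules at ωB97M-V/def2-TZVP//B3LYP-D3(BJ)/def2-SVP in the gas phase of the bromo-bearing carbon at oxygen path lies 2.6 kcal/mol above that of the bromo-bearing carbon at carbon path. With that gap, the bromo-bearing carbon at carbon path is favoured over the bromo-bearing carbon at oxygen path, of the paths computed.

What do the two ring products come to, measured against the starting molecules? The reaction energy in electronic energy between the separate, relaxed molecules of the two sides at ωB97M-V/def2-TZVP//B3LYP-D3(BJ)/def2-SVP in the gas phase on the bromo-bearing carbon at oxygen path, -53.4 kcal/mol, is higher than that on the bromo-bearing carbon at carbon path, -56.5 kcal/mol.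

The sceptic asks once more about the two barriers: what does the method behind the geometries give? The barrier in electronic energy above the separated molecules at B3LYP-D3(BJ)/def2-SVP in the gas phase on the bromo-bearing carbon at carbon path, 7.2 kcal/mol, is lower than that on the bromo-bearing carbon at oxygen path, 10.2 kcal/mol.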